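`CS(=O)(=O)[C:4]([CH:3]=[CH2:5])=[CH2:1].O=C[C:6](Br)=[CH2:2]`

Two carbon-carbon bonds have to be made, C5-C2 and C1-C6, while C5-C3, C4-C1 and C2-C6 each drop to a single bond and C3-C4 rises to a double bond. The whole change is drawn as `CS(=O)(=O)[C:4]([CH:3]=[CH2:5])=[CH2:1].O=C[C:6](Br)=[CH2:2]>>CS(=O)(=O)[C:4]1=[CH:3][CH2:5][CH2:2][C@@:6](Br)(C=O)[CH2:1]1`. The diene is `[CH2:5]=[CH:3][C:4](=[CH2:1])S(C)(=O)=O`, an open chain of four carbons that runs C1, C4, C3, C5, with a methylene end at C1 and another at C5. C3 carries one hydrogen. C4, an inner carbon of the diene, carries the methylsulfonyl group, bound through sulfur; that sulfur also holds two oxygens and a methyl group. The group therefore stands directly next to the reacting end C1, and C5 lies two carbons away from it along the chain. The alkene is `[CH2:2]=[C:6](Br)C=O`. Its methylene end is C2, which bears hydrogens alone. Its other carbon, C6, has no hydrogen: it bears a bromine atom and a formyl group, so both substituents of this molecule sit on a reacting atom. At the transition state the reacting atoms form a ring of six atoms, and the path taken here is exo and s-cis. The product is `CS(=O)(=O)[C:4]1=[CH:3][CH2:5][CH2:2][C@@:6](Br)(C=O)[CH2:1]1`, a cyclohexene whose ring runs C4, C3, C5, C2, C6, C1 and back to C4. The methylsulfonyl group stays on C4, now an alkene carbon of the ring, and C3 is its alkene partner, still with its one hydrogen. C5, C2 and C1 are ring methylene groups. C6 is now a quaternary ring carbon and a stereocentre, holding the bromine atom and the formyl group. C1 is the single ring atom between the carbon with the methylsulfonyl group and the carbon with the bromine atom and the formyl group.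

A card of this reaction's class is counted over 39 reactions that we have computed ourselves, each with a path that joins its two ends; each is, as drawn, a Diels-Alder reaction; all of them are computed here along the path that puts the dienophile's carbonyl, cyano or nitro group exo (away from the diene's inner carbons) and places the carbon that bears it 1,3 to the diene's substituted carbon on the new ring, and pair a 2-substituted open-chain diene with a 1,1-disubstituted alkene. At ωB97M-V/def2-TZVP//B3LYP-D3(BJ)/def2-SVP in the gas phase, all energies are electronic; a barrier counts from the separated molecules. Eight of ten barriers of the card lie between 15.8 kcal/mol and 18.5 kcal/mol; the median is 17.6 kcal/mol. As an estimate for a member left out, the median of the others has a mean absolute error of 1.0 kcal/mol; for 90% of the members it lies within two kcal/mol. For this reaction the estimate, the median of the other members, is 17.6 kcal/mol. The calculation gives a barrier of 14.8 kcal/mol. Against the card's middle eight tenths this barrier lies under the span's lower end. The estimate is 2.8 kcal/mol too high; this miss is larger than the card's mean error, 1.0 kcal/mol. At the saddle point, C5-C2 measures 1.99 Å to 2.11 Å in eight of ten of the card's reactions, 2.05 Å by the card's estimate and 2.06 Å in the calculation; C1-C6 measures 2.45 Å to 2.64 Å in eight of ten of the card's reactions, 2.53 Å by the card's estimate and 2.56 Å in the calculation. The saddle point is early, judged by how far the bond changes have come.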